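You ask: how high is the barrier of `CC[C:9]#[N+:4][CH2-:1].C[Se][CH:3]=[CH2:8]>>CC[C:9]1=[N:4][CH2:1][C@H:3]([Se]C)[CH2:8]1`, and what happens to it when the acetoxy group of `CC[C:9]#[N+:4][CH2-:1].CC(=O)O[CH:3]=[CH2:8]>>CC[C:9]1=[N:4][CH2:1][C@@H:3](OC(C)=O)[CH2:8]1` replaces the methylseleno group on C3?

Let us start with what the drawings show. Both reactions use the same ylide, `[CH2-:1][N+:4]#[C:9]CC`, whose ends are C1 and C9, and an alkene whose carbons are C3 and C8. C9-C8 forms and C1-C3 forms, and the product is a five-membered cyclic imine. The varied group sits directly on C3, an atom that takes on a new bond, attached through selenium in one member and through oxygen in the other. C8, its neighbour, carries hydrogens alone.

From the structures one would expect the ylide to act as a nucleophile, with the barrier depending on how low the empty orbital of the alkene would lie. The forecaster reasoned that oxygen would donate a lone pair into the double bond and push that orbital up. The forecaster argued that the ester carbonyl would drain only part of that donation. The forecaster reasoned that selenium would overlap with the double bond less effectively and that its antibonding carbon-selenium orbital would pull the empty orbital down. The forecaster concluded that the methylseleno alkene should be the better partner, with a barrier clearly below the acetoxy one.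

Now the energies. The level is ωB97M-V/def2-TZVP//B3LYP-D3(BJ)/def2-SVP in the gas phase, the energies are given in electronic energy and a barrier is counted from the separated molecules, unless something else is named. The blind forecast that the methylseleno member would have the lower barrier holds: the barrier in electronic energy above the separated molecules at ωB97M-V/def2-TZVP//B3LYP-D3(BJ)/def2-SVP in the gas phase for the acetoxy member, 5.9 kcal/mol, is higher than that for the methylseleno member, 4.6 kcal/mol. On the size of the difference, the blind forecast of 3.0 kcal/mol for the gap by which the methylseleno member would lie below the other, both barriers taken in electronic energy above the separated molecules at ωB97M-V/def2-TZVP//B3LYP-D3(BJ)/def2-SVP in the gas phase, came out 1.7 kcal/mol too large, which counts as a hit.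

Put as one difference, the barrier in electronic energy above the separated molecules at ωB97M-V/def2-TZVP//B3LYP-D3(BJ)/def2-SVP in the gas phase of the acetoxy member lies 1.3 kcal/mol above that of the methylseleno member. The calculation that produced the geometries has its own pair: the barrier in electronic energy above the separated molecules at B3LYP-D3(BJ)/def2-SVP in the gas phase for the methylseleno member, 2.3 kcal/mol, and that for the acetoxy member, 3.1 kcal/mol, are about the same. Both steps end at the ring drawn above, and the reaction energy in electronic energy between the separate, relaxed molecules of the two sides at ωB97M-V/def2-TZVP//B3LYP-D3(BJ)/def2-SVP in the gas phase for the acetoxy member, -80.3 kcal/mol, is lower than that for the methylseleno member, -78.7 kcal/mol.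

Now the transition states themselves. The charges are IAO charges and the bond orders are of Wiberg's kind, in the IAO basis, at B3LYP-D3(BJ)/def2-SVP. The transition state is early in both members. How do the two new bonds stand at that point? C9-C8 and C1-C3 are about equally far along at the transition state of the methylseleno member, and C9-C8 and C1-C3 are about equally far along at the transition state of the acetoxy member. The two members are about the same in the share of its change in bond order that C9-C8 has made, the share of its change in bond order that C1-C3 has made, the charge on C9 and the charge on C1, all at the transition state.

At C3, the carbon that bears the varied group, the charge on C3 at the transition state of the methylseleno member, -0.32 e, is more negative than that at the transition state of the acetoxy member, 0.00 e. On its neighbour C8, the charge on C8 at the transition state of the acetoxy member, -0.33 e, is more negative than that at the transition state of the methylseleno member, -0.28 e.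

Which charge goes with the barrier in this pair?

In this pair the lower barrier in electronic energy above the separated molecules at ωB97M-V/def2-TZVP//B3LYP-D3(BJ)/def2-SVP in the gas phase goes with the less negative charge on C8 at the transition state.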